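What could the forecaster see? The two reactants `[H]/[C-:9]=[O+:7]\[H]` and `CO[CH:1](N)O`, the product `CO[C:1](N)(O)[CH2:9][OH:7]`, and which bonds change. It saw no energy, no length, no bond order. I keep to the same view for now.

I read the structures. C9 bears one hydrogen and is bonded to O7, which carries a hydrogen of its own. C1 bears a methoxy group, an amino group, a hydroxyl group and H1. In the product C9 sits between C1 and H1. So C1-H1 breaks, C9-H1 forms and C1-C9 forms. The reacting atoms C1, H1 and C9 make a ring of three atoms at the transition state.

Now the forecaster's reasoning. The forecaster pictured C9 as a carbon with a lone pair and an empty orbital, and it reasoned that donation from O7 should tame that carbon. The forecaster thought that the three heteroatom groups on C1 would make H1 hydride-like and easy to hand over. It reasoned that the same groups would steady positive character on C1, so the barrier should come down on that side. The forecaster judged that the oxygen on C9 would push the barrier up again, and it expected a value between the two pulls. The forecaster argued that two strong bonds would replace one bond and a weak carbene, so much energy should be released. It concluded that the transition state should therefore be early. The forecaster expected C1-H1 to be only a little stretched there, and it expected C1-C9 to be still long.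

The energies are electronic energies at B3LYP-D3/TZVP in the gas phase, each side as the set optimised it, each molecule on its own: the energies and the saddle point come from the RGD1 data set, which assigned the saddle point to this reaction with a trained classifier and reports no path followed from it at a DFT level. Ours are the bond orders (Wiberg, IAO basis) and the IAO charges, at B3LYP-D3(BJ)/def2-SVP on the set's geometries.

I begin with the geometry of the three-atom ring. For the carbon-carbon contact the optimised saddle point has C1-C9 at 2.37 Å at the transition state. The forecast of 2.30 Å for C1-C9 is 0.07 Å shorter than the calculated value and counts as a hit. Next I ask about the bond that breaks, and the same structure shows C1-H1 at 1.41 Å. On that length, the forecast of 1.25 Å for C1-H1 is 0.16 Å shorter than the calculated value. The third side of the ring is C9-H1 at 1.22 Å.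

How far has each bond come? In shares of bond order, C9-H1 has made 65% of its change in bond order, and C1-H1 has made 64% of its change in bond order. For the carbon-carbon bond, C1-C9 has made 42% of its change in bond order. At the transition state, C1-C9 is less advanced than C9-H1. On average the three forming and breaking bonds stand at 57% of their change in bond order at the transition state. As to where the saddle point stands, the blind forecast that the transition state would be early does not hold: the transition state is central.

Now the energies. Between reactants and product the calculation finds a reaction energy that comes to -71.0 kcal/mol. The way back has a reverse barrier above the product that comes to 79.8 kcal/mol. The forward climb comes out as a barrier above the separate reactants that comes to 8.8 kcal/mol. Concerning this height, the blind forecast of 13.0 kcal/mol for the barrier lies 4.2 kcal/mol over the calculated value.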